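`CO[C:5]([O:6][C@@H:1](c1ccc(Cl)cc1)[CH:4]=[CH2:9])=[CH2:3]`

Start with what hangs on the reacting atoms. C1 carries a chlorophenyl ring, O6 and the vinyl carbon C4, whose far end is the methylene C9. C5 carries a methoxy group, O6 and the methylene end C3. The whole step as drawn is `CO[C:5]([O:6][C@@H:1](c1ccc(Cl)cc1)[CH:4]=[CH2:9])=[CH2:3]>>CO[C:5](=[O:6])[CH2:3][CH2:9]/[CH:4]=[CH:1]\c1ccc(Cl)cc1`.

As drawn, from left to right, this step is a Claisen-type [3,3]-sigmatropic rearrangement of an allyl vinyl or allyl aryl ether, sulfide or amine.

Reading the drawing, C3-C9 forms and O6-C1 breaks. C5-O6 rises to a double bond and C1-C4 rises to a double bond, while C3-C5 drops to a single bond and C4-C9 drops to a single bond. The product is an ester with a cis alkene next to the ring. At the saddle point the six reacting atoms lie roughly as in the chair form of cyclohexane.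

The forecaster reasoned that the extra methoxy group on C5 would lower the barrier against a plain allyl vinyl ether. The forecaster expected the aryl ring to help too, by stabilising partial positive charge at C1 as the carbon-oxygen bond loosened. The forecaster judged the chlorine to be a weak remote perturbation. The forecaster assumed that this chair would put the aryl group pseudo-axial and add a small cost. For the overall energy, the forecaster reasoned that a new carbon-carbon single bond and a strong ester carbonyl would replace a carbon-oxygen single bond and a carbon-carbon double bond. The new alkene should also gain conjugation with the aryl ring. The cis arrangement should give a little of that back.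

Here the level is ωB97M-V/def2-TZVP//B3LYP-D3(BJ)/def2-SVP in the gas phase, energies are told in electronic energy and a barrier is measured from the reactant at its lowest located minimum, save where something else is named. The climb comes out as a barrier of 26.3 kcal/mol above the reactant at its lowest located minimum, in electronic energy at ωB97M-V/def2-TZVP//B3LYP-D3(BJ)/def2-SVP in the gas phase. The blind forecast of 24.0 kcal/mol for the barrier in electronic energy above the reactant at its lowest located minimum at ωB97M-V/def2-TZVP//B3LYP-D3(BJ)/def2-SVP in the gas phase turned out 2.3 kcal/mol too low.

The path has a starting point of its own, the minimum at its reactant end. Counted from there, the saddle point has a barrier of 17.2 kcal/mol above the minimum at the reactant end of the path, in electronic energy at ωB97M-V/def2-TZVP//B3LYP-D3(BJ)/def2-SVP in the gas phase.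

Now the choice of method: one set of structures, the saddle point and the minima on both sides as optimised at B3LYP-D3(BJ)/def2-SVP, gives a barrier in electronic energy above the reactant at its lowest located minimum in the gas phase of 19.3 kcal/mol at B3LYP-D3(BJ)/def2-SVP, 20.9 kcal/mol at B3LYP/6-31G(d), 25.9 kcal/mol at M06-2X/6-311+G(d,p) and 26.3 kcal/mol at ωB97M-V/def2-TZVP. Take the shifts one at a time: with B3LYP-D3(BJ)/def2-SVP as the reference, B3LYP/6-31G(d)//B3LYP-D3(BJ)/def2-SVP gives a barrier, counted from the reactant at its lowest located minimum, that is 1.6 kcal/mol higher, in electronic energy in the gas phase. Next, with B3LYP-D3(BJ)/def2-SVP as the reference, M06-2X/6-311+G(d,p)//B3LYP-D3(BJ)/def2-SVP gives a barrier, counted from the reactant at its lowest located minimum, that is 6.6 kcal/mol higher, in electronic energy in the gas phase.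

Solvent comes in last: the barrier, counted from the reactant at its lowest located minimum, moves by 0.2 kcal/mol on the way from the gas phase into a conductor-like polarizable continuum model of acetonitrile, at B3LYP-D3(BJ)/def2-SVP, in electronic energy: the two values count as about the same; the barrier, counted from the reactant at its lowest located minimum, moves by 0.2 kcal/mol on the way from the gas phase into the SMD (solvation model based on density) continuum model of acetonitrile, at B3LYP-D3(BJ)/def2-SVP, in electronic energy: the two values count as about the same. Turning to the second solvent, the barrier, counted from the reactant at its lowest located minimum, moves by 0.1 kcal/mol on the way from the gas phase into a conductor-like polarizable continuum model of toluene, at B3LYP-D3(BJ)/def2-SVP, in electronic energy: the two values count as about the same; the barrier, counted from the reactant at its lowest located minimum, moves by 0.3 kcal/mol on the way from the gas phase into the SMD (solvation model based on density) continuum model of toluene, at B3LYP-D3(BJ)/def2-SVP, in electronic energy: the two values count as about the same.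

The step delivers a -36.4 kcal/mol reaction energy between the reactant and the product, each at its lowest located minimum, in electronic energy at ωB97M-V/def2-TZVP//B3LYP-D3(BJ)/def2-SVP in the gas phase. The blind forecast of -24.0 kcal/mol for the reaction energy in electronic energy between the reactant and the product, each at its lowest located minimum at ωB97M-V/def2-TZVP//B3LYP-D3(BJ)/def2-SVP in the gas phase turned out 12.4 kcal/mol too high. The path closes on a -45.4 kcal/mol reaction energy between the minima at the two ends of the path, in electronic energy at ωB97M-V/def2-TZVP//B3LYP-D3(BJ)/def2-SVP in the gas phase. The path also shows a -46.0 kcal/mol reaction energy between the minima at the two ends of the path, in electronic energy at B3LYP-D3(BJ)/def2-SVP in the gas phase.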